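`CS[C:6](=[S:7])[O:2][c:9]1ccccc1Oc1ccccc1`

When I get a scheme like this, I begin with what is attached to the atoms that matter. The central carbon, C6, carries a methylthio group, a double bond to sulfur S7 and a single bond to oxygen O2. O2 is the link to C9, a carbon of a benzene ring, and the ring carbon next to C9 bears a phenoxy group, a second benzene ring joined through its own oxygen. The chain to keep in mind runs S7, C6, O2, C9. The methylthio group stays on C6 on both sides of the arrow, and the phenoxy group stays on its ring carbon. The reaction as drawn is `CS[C:6](=[S:7])[O:2][c:9]1ccccc1Oc1ccccc1>>CS[C:6]([S:7][c:9]1ccccc1Oc1ccccc1)=[O:2]`. As drawn, from left to right, this step is a 1,3 shift of an aryl group from oxygen to sulfur in O-aryl thiono compounds.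

Setting the two sides against each other, C9-S7 forms and C9-O2 breaks. Around C6, O2-C6 rises to a double bond and C6-S7 drops to a single bond. On the left C6 is a thiocarbonyl carbon; on the right it is a carbonyl carbon with two sulfur atoms on it. The aryl ring stays intact and changes its partner at C9, from oxygen to sulfur.

Unless the sentence names something else, read every energy as electronic energy at B3LYP-D3(BJ)/def2-SVP in the gas phase and every barrier as measured from the minimum at the reactant end of the path. By bond order is meant the Wiberg bond order in the IAO basis. The atom to watch is C9, with its two partners S7 and O2: 1% into the stretch of the path in which the bonds change, the electronic energy at B3LYP-D3(BJ)/def2-SVP in the gas phase stands at 16.9 kcal/mol above the minimum at the reactant end of the path; C9-S7 is 2.61 Å long (bond order 0.06), C9-O2 is 1.45 Å long (0.90).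

Where does the transition state lie? The transition state lies at 50% of the stretch of the path in which the bonds change. Back to C9, S7 and O2 at that spot: 50% into the stretch of the path in which the bonds change, the electronic energy at B3LYP-D3(BJ)/def2-SVP in the gas phase stands at 40.8 kcal/mol above the minimum at the reactant end of the path; C9-S7 is 2.30 Å long (bond order 0.53), C9-O2 is 1.86 Å long (0.43).

How high is that pass? The calculation gives a barrier of 40.8 kcal/mol in electronic energy above the minimum at the reactant end of the path at B3LYP-D3(BJ)/def2-SVP in the gas phase. Beside it stands a barrier of 42.6 kcal/mol in electronic energy above the minimum at the reactant end of the path at ωB97M-V/def2-TZVP//B3LYP-D3(BJ)/def2-SVP in the gas phase.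

Is this transition state early or late? Early or late is judged here by the bond orders: on average the two forming and breaking bonds have come 53% of their way at the transition state (early under 40%, late over 60%), which makes it central; the place on the way, in per cent of the stretch, is a second measure. Along the path the bonds change in one stage.

The path goes on beyond the point at 50% of the stretch of the path in which the bonds change: the energy there is still 54.0 kcal/mol above the minimum at the product end of the path. For the whole step, the calculation finds a reaction energy that comes to -13.2 kcal/mol in electronic energy between the minima at the two ends of the path at B3LYP-D3(BJ)/def2-SVP in the gas phase.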